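`[CH3:7][OH:6].COC[C:8](COC(C)=O)=[O:5]`

One group separates the two ketones: C8 bears an acetoxymethyl group in `COCC(=O)COC(C)=O` and an isobutyl group in `COCC(=O)CC(C)C`, while the methoxymethyl group on the other side of the carbonyl is common to both. Each ketone meets methanol, `CO`, and the acetoxymethyl reaction is drawn as `[CH3:7][OH:6].COC[C:8](COC(C)=O)=[O:5]>>[CH2:7]=[O:6].COC[C@@H:8](COC(C)=O)[OH:5]`. The isobutyl reaction carries the same atom labels. In each case methanol hands two hydrogens to the ketone and leaves as formaldehyde, `[CH2:7]=[O:6]`. H7-C7 breaks and H7-C8 forms; O6-H6 breaks and H6-O5 forms. The varied group is therefore attached directly to a reacting atom, C8, which gains a bond to hydrogen. Two questions are open. How high is the barrier with each group? And does the passage of either hydrogen look different at the transition state?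

Throughout, unless something else is named, an energy here is an electronic energy at ωB97M-V/def2-TZVP on geometries from B3LYP-D3(BJ)/def2-SVP in the gas phase and a barrier is counted from the separated molecules. For the first question, from the isobutyl member to the acetoxymethyl member the barrier in electronic energy above the separated molecules at ωB97M-V/def2-TZVP//B3LYP-D3(BJ)/def2-SVP in the gas phase goes down by 1.3 kcal/mol, from 31.3 kcal/mol to 30.0 kcal/mol.

At the transition states, by bond order is meant the Wiberg bond order in the IAO basis, by charge the IAO charge, at B3LYP-D3(BJ)/def2-SVP. In the calculation, the transition state is central in both members. The group stands on C8. The bonds to ask about next are those of H7, the hydrogen arriving at C8, and H7-C7 and H7-C8 are about equally far along at the transition state of the isobutyl member. Then comes H6, passing between the two oxygens, where H6-O5 and O6-H6 are about equally far along at the transition state of the isobutyl member. For the other ketone, H7-C8, H6-O5, H7-C7 and O6-H6 are about equally far along at the transition state of the acetoxymethyl member. Setting the two saddle points side by side, the two members are about the same in the mean share of their change in bond order that the four forming and breaking bonds have made, the charge on H7, the charge on C7, the charge on O6, the charge on H6, the charge on C8, the charge on O5 and the synchronicity, all at the transition state.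

Where does the step end? The computed products give this answer: the reaction energy in electronic energy between the separate, relaxed molecules of the two sides at ωB97M-V/def2-TZVP//B3LYP-D3(BJ)/def2-SVP in the gas phase for the acetoxymethyl member, 3.4 kcal/mol, is lower than that for the isobutyl member, 6.5 kcal/mol. Last comes the barrier on the level that supplied the geometries: the barrier in electronic energy above the separated molecules at B3LYP-D3(BJ)/def2-SVP in the gas phase for the isobutyl member, 22.3 kcal/mol, is higher than that for the acetoxymethyl member, 19.8 kcal/mol.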